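I look at the drawing first: `Clc1cccc(/[CH:5]=[S+:6]/[O-:2])c1.C[C:3]#[C:4]C(F)F>>C[C:3]1=[C:4](C(F)F)[C@H:5](c2cccc(Cl)c2)[S:6][O:2]1`. C5 carries a hydrogen and a meta-chlorophenyl group. S6 is doubly bonded to C5 and bears a formal plus charge. O2 is attached to S6 and bears a formal minus charge. C3 carries a methyl group. C4 carries a difluoromethyl group. C3 and C4 are joined by a triple bond.

Partner A is `[O-:2]/[S+:6]=[CH:5]/c1cccc(Cl)c1`, which bears O2, C5 and S6, and partner B is `C[C:3]#[C:4]C(F)F`, which bears C3 and C4. As drawn, from left to right, this step is a 1,3-dipolar cycloaddition of a sulfine (a thiocarbonyl oxide) to an alkyne.

Now I list what has to change. Two bonds form: C5-C4 and O2-C3. C5-S6 drops to a single bond. C4-C3 is drawn triple on the left and double on the right. The product holds a five-membered ring, and the methyl and difluoromethyl groups stand on its double bond.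

Next I take what one would expect from these structures alone. The forecaster reasoned that the bond between two soft carbon ends should develop sooner. The forecaster reasoned that the hard oxygen would bond later, as the ring closes. It expected C5-C4 to be further along than O2-C3 at the transition state. It expected C5-C4 to be the shorter of the two distances there. The forecaster judged that an alkyne would be a poorer partner than an alkene. It thought that the sulfine would be only moderately activated. It thought that the difluoromethyl group would add weak activation. It assumed that organising the two partners would carry an entropic penalty. The forecaster concluded from these points what the barrier above the complex should be.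

Now I go to the saddle point. The optimised structure has lengths of 2.24 Å for C5-C4 and 2.15 Å for O2-C3 at the transition state. The forecast that C5-C4 would be the shorter of the two did not hold. I take the carbon-carbon distance first. The forecast of 2.20 Å for C5-C4 was 0.04 Å too short, which counts as a hit. The forecast of 2.35 Å for O2-C3 was 0.20 Å too long. I need a yardstick for those distances: C5-C4 measuring 1.52 Å at the product end of the path and O2-C3 measuring 1.36 Å.

Distances alone won't tell me how far each bond has come, so I turn to bond orders. By bond order is meant the Wiberg bond order in the IAO basis, by charge the IAO charge, at B3LYP-D3(BJ)/def2-SVP. The bond order of C5-C4 at the transition state, 0.31, and that of O2-C3, 0.28, are about the same. Put as progress, C5-C4 has made 32% of its change in bond order at the transition state, and O2-C3 has made 26% of its change in bond order. The blind forecast that C5-C4 would be further along than O2-C3 at the transition state has the numbers leaning in its favour: they put C5-C4 ahead, though not by enough on every measure for a firm call.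

What of the bonds already in place? I read C5-S6 with a bond order of 1.30 at the transition state, C4-C3 with a bond order of 2.40 and O2-S6 with a bond order of 1.15.

Where on the path does this saddle point lie? This is an early transition state. And the shape of the path: the path runs in one stage.

How high is the climb? I fix the terms now. Barriers are counted from the complex of the two partners; unless something else is named they are given in free energy (harmonic, 1 atm), in the gas phase, at ωB97M-V/def2-TZVP//B3LYP-D3(BJ)/def2-SVP. The calculation gives a barrier of 25.1 kcal/mol in free energy (harmonic, 1 atm) above the complex of the two partners at ωB97M-V/def2-TZVP//B3LYP-D3(BJ)/def2-SVP in the gas phase. The blind forecast of 22.0 kcal/mol for the barrier in free energy (harmonic, 1 atm) above the complex of the two partners at ωB97M-V/def2-TZVP//B3LYP-D3(BJ)/def2-SVP in the gas phase was 3.1 kcal/mol too low.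

One question remains: where does the step end? The path closes with a reaction energy of -44.3 kcal/mol in free energy (harmonic, 1 atm) between the minima at the two ends of the path at ωB97M-V/def2-TZVP//B3LYP-D3(BJ)/def2-SVP in the gas phase.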